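Which groups sit on the reacting atoms in `C=C[C:1]#[N+:5][O-:3].O=C1C=C(F)C(=O)[CH:9]=[CH:8]1>>C=C[C:1]1=[N:5][O:3][C@H:9]2C(=O)C(F)=CC(=O)[C@@H:8]12`? In the first partner, C1 carries a vinyl group and is drawn triple-bonded to N5, and N5 is bonded to O3. N5 bears a formal plus charge and O3 a formal minus charge, so this partner is a nitrile oxide with the vinyl group on its carbon. The second partner is a six-membered ring with two carbonyl groups facing each other across it. C8 and C9 each carry one hydrogen, and each is bonded to one of the carbonyl carbons.

Where does the fluorine stand? It sits on the ring's other double bond, on the carbon bonded to the carbonyl carbon that also holds C9. That fluorinated double bond is still there in the product, so the ring reacts at C8 and C9.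

Which way round do the partners join? As drawn, C1 ends up on C8 and O3 on C9. Oxygen therefore lands on the ring carbon whose carbonyl neighbour is attached to the fluorinated carbon. The carbon of the nitrile oxide lands on the ring carbon whose carbonyl neighbour is attached to the ring's remaining hydrogen-bearing carbon.

What does the product look like? C1-C8 forms and O3-C9 forms. C8-C9 drops to a single bond, and C1-N5 is drawn triple on one side and double on the other. C1, N5, O3, C9 and C8 make up a new five-membered ring, fused to the six-membered ring along C8-C9. The vinyl group stays on C1, both carbonyl groups stay in place, the formal charges are gone, and C8 and C9 are now stereocentres.

How high is the saddle point between these structures? Each number in a solvent rests on single points at the gas-phase geometries, in electronic energy at B3LYP-D3(BJ)/def2-SVP, and is set against the gas phase; the barrier is counted from the complex of the two partners; up to 0.5 kcal/mol counts as about the same. The calculation finds a barrier of 13.7 kcal/mol in the gas phase.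

For acetonitrile, the conductor-like model leaves the barrier unchanged to the tenth of a kcal/mol; SMD raises it by 0.2 kcal/mol: both count as about the same as in the gas phase. For toluene, the conductor-like model leaves the barrier unchanged to the tenth of a kcal/mol; SMD raises it by 0.6 kcal/mol: the first counts as about the same as in the gas phase. In the conductor-like model the barrier comes out about the same in acetonitrile and in toluene: 0.0 kcal/mol apart.

Charges are IAO charges. The labelled atoms are C1, N5 and O3 of the nitrile oxide unit and C8 and C9 of the ring, and at them C1-C8 and O3-C9 form, C8-C9 drops to a single bond, and C1-N5 passes from the drawn triple bond to a double bond. The labelled atoms bear about as much charge, whatever its sign, at the transition state as at the reactant end of the path. Take 100 steps computed alike whose labelled atoms bear about as much charge, signs aside, at the transition state: acetonitrile in the conductor-like model lowers the barrier in 51 of them, leaves it about the same in 33 and raises it in 16; this step is among the 33 with about the same barrier; in SMD acetonitrile leaves this step's barrier about the same.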